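`C[O:7][N:6](O)[C@@H:5](C)[OH:3]>>C[O:7][C@@H:5](C)[N:6](O)[OH:3]` is a step in which a methoxy group and a hydroxyl group change places between two neighbouring atoms. As drawn, the reactant has a nitrogen with a methoxy and a hydroxyl group, joined to a carbon with a methyl and a hydroxyl group. N6-O3 and C5-O7 form; N6-O7 and C5-O3 break. The reacting atoms form a ring of four atoms at the transition state. Of these four bonds, has the bond between the nitrogen and the methoxy oxygen come furthest at the transition state?

The Wiberg bond orders (IAO basis, at B3LYP-D3(BJ)/def2-SVP) of the bonds that change, each at the reactant end of the path, at the transition state and at the product end: N6-O3 0.05, 0.33, 0.97; C5-O7 0.02, 0.38, 0.99; N6-O7 0.93, 0.28, 0.05; C5-O3 0.99, 0.40, 0.01. N6-O7 ties the methoxy oxygen to the nitrogen of the reactant, N6-O3 ties the migrating hydroxyl oxygen to that same nitrogen in the product, and at the transition state N6-O7, which breaks, has gone through 74% of its change in bond order, the most among the bonds that form or break, and N6-O3, which forms, through 30%, the least.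

Atom by atom, the IAO charge, at B3LYP-D3(BJ)/def2-SVP, in e at the reactant end of the path, the transition state, the product end: N6 0.06, 0.12, 0.06; O7 -0.32, -0.49, -0.38; C5 0.19, 0.20, 0.19; O3 -0.53, -0.64, -0.47. O7 is the oxygen that keeps its methyl group throughout, and O3 is the oxygen that keeps its hydrogen. Each of the two travels between the carbon C5 and the nitrogen N6, in opposite directions. In the calculation, O7 is more negative at the transition state than at either end of the path: by 0.17 e than at the reactant end, by 0.11 e than at the product end; O3 is more negative at the transition state than at either end of the path: by 0.11 e than at the reactant end, by 0.17 e than at the product end. Signs left aside, there is more charge on the labelled atoms at the transition state than at the reactant end of the path or at the product end. The Wiberg orders of an atom's own changing bonds, summed at the reactant end of the path, then at the transition state, then at the product end: O7 (C5-O7 and N6-O7): 0.95, 0.66, 1.04, with its lowest value at the transition state; O3 (N6-O3 and C5-O3): 1.04, 0.73, 0.98, with its lowest value at the transition state. Lowest at the transition state, by 0.10 or more against both ends, in 95, neither lowest nor highest by that much in 5, highest in 0: that is how the sum of the orders of an atom's changing bonds stands in every 100 labelled atoms, in the steps computed for this set as this one was, that have two or more such bonds and are more negative at the transition state than at either end of the path; O7 is among the 95 with the lowest sum at the transition state; O3 is among the 95 with the lowest sum at the transition state.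

For this exchange of the two oxygen groups across the carbon-nitrogen bond, which itself stays in place in the drawing, the calculation gives a barrier of 73.2 kcal/mol in electronic energy above the minimum at the reactant end of the path at ωB97M-V/def2-TZVP//B3LYP-D3(BJ)/def2-SVP in the gas phase.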